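Start with what sits around the reacting atoms in `[H]/N=[C:3]([OH:7])\[C:9](C)=[CH:5]\C`. C3 carries the hydroxyl oxygen O7 and is drawn with a double bond to an imine nitrogen. Its neighbour C9 bears a methyl group and is drawn with a double bond to C5, which holds a hydrogen and a methyl group of its own. In the product `C[CH:5]([OH:7])[C:9](C)=[C:3]=N` the hydroxyl group stands on C5, now a saturated carbon, and C9, C3 and the nitrogen are drawn as two double bonds in a row. Reading one drawing against the other, C5-O7 forms and C3-O7 breaks. C9-C5 drops to a single bond, and C3-C9 rises to a double bond. The oxygen travels from one end of a three-carbon chain to the other, and the reacting atoms C3, C9, C5 and O7 form a ring of four atoms at the transition state.

What would one expect from the drawings alone? The forecaster reasoned that a hydroxyl group moving across three carbons has no orbital help. It expected a costly four-centre arrangement and guessed the barrier from that. The forecaster thought the cumulated product should be rich in energy, so the step should run uphill. From that it expected a late transition state. The forecaster pictured the oxygen swinging away from C3 to reach C5, so C3-O7 should change before C5-O7. It expected no hidden intermediate, only a path in one stage.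

Now to the calculation, with two conventions fixed at the outset. For everything below, the level is B3LYP-D3(BJ)/def2-SVP in the gas phase and the energies are given in electronic energy, unless something else is named; a barrier is counted from the minimum at the reactant end of the path. And by bond order is meant the Wiberg bond order in the IAO basis, by charge the IAO charge.

Follow the oxygen from the reactant end and watch its two carbon-oxygen distances. In the opening part of the stretch, 24% into the stretch of the path in which the bonds change, the electronic energy at B3LYP-D3(BJ)/def2-SVP in the gas phase stands at 65.2 kcal/mol above the minimum at the reactant end of the path; C5-O7 is 1.98 Å long (bond order 0.22), C3-O7 is 1.45 Å long (0.89). The next thing to look for is the top of the path. On its location, the transition state comes at 45% of the stretch of the path in which the bonds change. The blind forecast that the transition state would be late does not hold: judged by how far the bond changes have come, the transition state is central.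

How high is that top? The path's own summit corresponds to a barrier in electronic energy above the minimum at the reactant end of the path at B3LYP-D3(BJ)/def2-SVP in the gas phase that comes to 74.9 kcal/mol. A single-point energy on the same geometries yields a barrier in electronic energy above the minimum at the reactant end of the path at ωB97M-V/def2-TZVP//B3LYP-D3(BJ)/def2-SVP in the gas phase that comes to 75.0 kcal/mol. As for the height, the blind forecast of 46.0 kcal/mol for the barrier in electronic energy above the minimum at the reactant end of the path at B3LYP-D3(BJ)/def2-SVP in the gas phase lies 28.9 kcal/mol under the calculated value.

Beyond the top, look again at the same two bonds, now close to the product end. There, 97% into the stretch of the path in which the bonds change, the electronic energy at B3LYP-D3(BJ)/def2-SVP in the gas phase stands at 43.0 kcal/mol above the minimum at the reactant end of the path; C5-O7 is 1.45 Å long (bond order 0.93), C3-O7 is 2.12 Å long (0.08).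

Which of the two carbon-oxygen bonds moves when? For the new bond, C5-O7 reaches half of its change at 40% of the stretch of the path in which the bonds change. For the old one, C3-O7 reaches half of its change at 58% of that stretch. Concerning the sequence, the blind forecast that C3-O7 would change before C5-O7 along the path has the numbers leaning against it: they put C5-O7 ahead, though not by enough on every measure for a firm call.

That leaves the overall course of the path from the imidic acid to the ketenimine alcohol. The forecast that the path would run in one stage holds: along the path the bonds change in one stage.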